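Student: How high is the barrier when this azide opens its small ring, and how does the number depend on the level named with it?

Tutor: Start with the reactant as drawn, `C=[C:1]1C[CH:6]1[N:9]=[N+:8]=[N-:4]`. It holds a ring of three carbons. C1 is the ring carbon that carries the methylene group outside the ring, joined to it by a double bond. C6 is the ring carbon that carries the azide group, through N9. The chain then runs from N9 to N8, which bears the formal positive charge, and ends at N4, which bears the formal negative charge. The third ring carbon is a plain methylene between C1 and C6.

Now the product, `C=[C:1]1C[CH:6]=[N:9][N:8]=[N:4]1`. It is a ring of six atoms, and the methylene group still stands on C1. To get there, C1-N4 forms and C1-C6 breaks. C6-N9 rises to a double bond, and N8-N9 drops to a single bond. The end of the azide reaches back to C1 while the small ring opens, in the same step. At the saddle point the reacting atoms C1, C6, N9, N8 and N4 form a ring of five atoms.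

What does this climb cost, and what does each level say of it? Before any energy, the convention: the level is B3LYP-D3(BJ)/def2-SVP in the gas phase and the energies are given in electronic energy, unless something else is named; a barrier is counted from the minimum at the reactant end of the path.

The saddle point and the minima on both sides were optimised once, and the other two levels are single points on those structures. For the height, with the saddle point and the minima on both sides kept as optimised at B3LYP-D3(BJ)/def2-SVP, the barrier in electronic energy above the minimum at the reactant end of the path in the gas phase comes to 46.8 kcal/mol at B3LYP-D3(BJ)/def2-SVP, 51.4 kcal/mol at M06-2X/def2-TZVP and 48.4 kcal/mol at ωB97M-V/def2-TZVP.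

How does the reaction energy come out? At the geometry's own level the step shows a -14.4 kcal/mol reaction energy in electronic energy between the minima at the two ends of the path at B3LYP-D3(BJ)/def2-SVP in the gas phase. The second level yields a -14.6 kcal/mol reaction energy in electronic energy between the minima at the two ends of the path at M06-2X/def2-TZVP//B3LYP-D3(BJ)/def2-SVP in the gas phase. From the third comes a -19.0 kcal/mol reaction energy in electronic energy between the minima at the two ends of the path at ωB97M-V/def2-TZVP//B3LYP-D3(BJ)/def2-SVP in the gas phase.

That leaves the shifts of the barrier, in the same order of levels. Set against B3LYP-D3(BJ)/def2-SVP, M06-2X/def2-TZVP//B3LYP-D3(BJ)/def2-SVP raises the barrier, counted from the minimum at the reactant end of the path, by 4.6 kcal/mol, both in electronic energy in the gas phase. Set against B3LYP-D3(BJ)/def2-SVP, ωB97M-V/def2-TZVP//B3LYP-D3(BJ)/def2-SVP raises the barrier, counted from the minimum at the reactant end of the path, by 1.6 kcal/mol, both in electronic energy in the gas phase.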